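Question: in the step `CC(=O)[C:6]#[N+:8][O-:9].C1CC1[C:4]#[CH:1]>>CC(=O)[c:6]1[n:8][o:9][cH:1][c:4]1C1CC1`, which bonds are made and changed, and what barrier does the calculation find for it?

As drawn, from left to right, this step is a 1,3-dipolar cycloaddition of a nitrile oxide to an alkyne.

Two bonds have to be made: C6-C4 and O9-C1. Nothing has to be broken outright. The bonds that give up bonding as drawn are C6-N8 and C4-C1, both triple bonds in the reactants, and each drops to a double bond when the product ring is written with alternating bonds. N8-O9 is drawn as a single link on both sides.

The nitrile oxide `CC(=O)[C:6]#[N+:8][O-:9]` is a chain of three atoms, C6, N8 and O9. C6 is triple-bonded to N8, N8 bears the formal positive charge, and O9 bears the formal negative charge. C6 and O9 are the two ends of the chain, and they are the atoms that take up new bonds. C6 also carries an acetyl group, a carbonyl carbon with a methyl group on it.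

The alkyne `C1CC1[C:4]#[CH:1]` is terminal: C1 bears one hydrogen, and C4 bears a cyclopropyl group, a ring of three carbons that has no bond among those that change.

What is new in the product `CC(=O)[c:6]1[n:8][o:9][cH:1][c:4]1C1CC1` is an isoxazole ring of five atoms, closed by C6-C4 and O9-C1, with the formal charges gone. The carbon with the acetyl group is now bonded to the carbon with the cyclopropyl group, and the ring oxygen O9 to C1, which keeps its hydrogen.

Both barriers are electronic energies in the gas phase, counted from the separated molecules, on geometries from B3LYP-D3(BJ)/def2-SVP. This step's barrier reads 8.8 kcal/mol at B3LYP-D3(BJ)/def2-SVP and 13.8 kcal/mol at ωB97M-V/def2-TZVP, a move by +5.0 kcal/mol. The class's own record, 111 steps computed alike: a median move of +4.4 kcal/mol, eight of ten from +3.4 kcal/mol to +6.1 kcal/mol: this step lies inside that span. In eight of ten or more of these steps the class's median, added to the barrier at B3LYP-D3(BJ)/def2-SVP, gave the barrier at ωB97M-V/def2-TZVP to within 1.7 kcal/mol: on a next step of the class computed alike allow for that much. For this step the sum is 13.2 kcal/mol and the barrier at ωB97M-V/def2-TZVP 13.8 kcal/mol: 0.6 kcal/mol apart, within the allowance; without the median added the miss is 5.0 kcal/mol; this step is one of the 111 steps counted.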